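Question: how do formic acid and ethanol pass in one step to ethene, water and a dihydroxycarbene-like fragment, where along the path does the transition state lie, and how high is it?

The two reactants are `O[CH:3]=[O:6]` and `[CH3:8][CH2:2][OH:10]`. In the acid, C3 carries the hydrogen H3, a hydroxyl group and the doubly bonded oxygen O6. In the alcohol, C2 carries the hydroxyl oxygen O10, and its neighbour C8 is a methyl carbon that holds H8. The products are `[CH2:8]=[CH2:2]`, `[H]/[O+]=[C-:3]\[OH:6]` and `[OH2:10]`. Reading the two sides against each other gives the list of changes. O10-H3 forms and H8-O6 forms. C3-H3 breaks, C2-O10 breaks and C8-H8 breaks. C2-C8 rises to a double bond, C3-O6 drops to a single bond and, as drawn, the bond from C3 to its other oxygen rises to a double bond. C3 is left with two oxygen neighbours, each bearing a hydrogen, and is drawn with a negative formal charge. The reacting atoms close a ring of seven atoms at the transition state.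

What would one expect from the structures alone? The forecaster reasoned that handing a hydrogen from carbon to the oxygen of a leaving hydroxyl group should be costly, since it judged that carbon-hydrogen bond to be strong and the oxygen a poor acceptor for it. It reasoned that the products should lie high above the reactants, on the mistaken premise that the fragment left from the acid would have nothing to stabilise it, when in fact that fragment is stabilised by lone-pair donation from its oxygens. The forecaster concluded that the barrier would be very high and that the transition state would be late. The forecaster expected the departure of the hydroxyl group and the migration of the methyl hydrogen to be the easier events. It expected the formyl hydrogen to stretch away from its carbon before bonding to the oxygen, so that the path would run through its single barrier in two stages.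

Two conventions are needed for following the path. For the energies, unless something else is named, an energy here is an electronic energy at B3LYP-D3(BJ)/def2-SVP in the gas phase, and a barrier is counted from the complex of the two partners. For the bonds, bond orders are Wiberg bond orders in the IAO basis.

Look at the start of the stretch, at the two hydrogens and the oxygens that are to receive them: at 1% of the stretch of the path in which the bonds change the electronic energy at B3LYP-D3(BJ)/def2-SVP in the gas phase is 18.7 kcal/mol above the complex of the two partners, with O10-H3 at 1.83 Å (bond order 0.06), H8-O6 at 1.69 Å (0.07), C3-H3 at 1.11 Å (0.84), C2-O10 at 1.50 Å (0.93), C8-H8 at 1.08 Å (0.88).

The next thing to look at is the top of the profile, with the same five bonds around the ring: at 54% of that stretch the energy is 77.5 kcal/mol, with O10-H3 at 1.11 Å (bond order 0.52), H8-O6 at 1.21 Å (0.44), C3-H3 at 1.53 Å (0.38), C2-O10 at 2.00 Å (0.38), C8-H8 at 1.42 Å (0.40). On its position, the blind forecast that the transition state would be late holds: judged by how far the bond changes have come, the transition state is late.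

How do the two bonds to H3 relate along the path? On the sequence, the forecast that C3-H3 would change before O10-H3 along the path does not hold: along the path O10-H3 and C3-H3 change together. For the other hydrogen, along the path C8-H8 and H8-O6 change together. On the form of the path, the blind forecast that the path would run in two stages does not hold: the path runs in one stage.

How high is the climb? The calculation gives a barrier of 77.5 kcal/mol in electronic energy above the complex of the two partners at B3LYP-D3(BJ)/def2-SVP in the gas phase. A single-point energy on the same geometry gives a barrier of 81.0 kcal/mol in electronic energy above the complex of the two partners at ωB97M-V/def2-TZVP//B3LYP-D3(BJ)/def2-SVP in the gas phase. On the height, the blind forecast of 72.0 kcal/mol for the barrier in electronic energy above the complex of the two partners at B3LYP-D3(BJ)/def2-SVP in the gas phase came out 5.5 kcal/mol too low.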